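The reaction as drawn is `C/[N:5]=[N+:3](\C)[N-:4]C(=O)C(F)(F)F.O=[N+]([O-])[CH:8]=[CH2:2]>>C[N:5]1[N:3](C)[N:4](C(=O)C(F)(F)F)[C@H:8]([N+](=O)[O-])[CH2:2]1`. The left-hand molecule is a chain of three nitrogen atoms. Its end atom N5 carries a methyl group and is joined by a double bond to the middle atom N3. N3 carries a second methyl group and the formal positive charge. The other end atom, N4, carries the formal negative charge and a trifluoroacetyl group, whose carbonyl carbon sits directly on N4. The right-hand molecule is an alkene: C8 carries the nitro group and one hydrogen, and C2 is an unsubstituted methylene end, joined to C8 by a double bond. The drawing pairs the methylated end N5 with the methylene end C2, and the acylated end N4 with the nitro-bearing C8.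

The step drawn here, read from left to right, is a 1,3-dipolar cycloaddition of an azimine to an alkene.

Two bonds form, N5-C2 and N4-C8. They close a ring of five atoms: N5, N3, N4, C8 and C2. N5-N3 drops to a single bond, and C2-C8 drops to a single bond. In the drawn product the ring holds three adjacent nitrogen atoms, all without formal charge. N5 and N3 keep their methyl groups, N4 keeps the trifluoroacetyl group, and C8 keeps the nitro group and is a stereocentre. The transition state of this path is exo, the reference group being the nitro group.

Barriers are counted from the complex of the two partners; unless something else is named they are given in electronic energy, in the gas phase, at B3LYP-D3(BJ)/def2-SVP. By bond order is meant the Wiberg bond order in the IAO basis. The atom pairs to watch along the path are N5 with C2 and N4 with C8. 24% into the stretch of the path in which the bonds change, the electronic energy at B3LYP-D3(BJ)/def2-SVP in the gas phase stands at 6.8 kcal/mol above the complex of the two partners; N5-C2 is 2.26 Å long (bond order 0.19), N4-C8 is 2.55 Å long (0.11).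

Where does the transition state lie? The transition state lies at 45% of the stretch of the path in which the bonds change. Judged by how far the bond changes have come, the transition state is early.

How high is that transition state? The calculation gives a barrier in electronic energy above the complex of the two partners at B3LYP-D3(BJ)/def2-SVP in the gas phase that comes to 10.7 kcal/mol. Beside it stands a barrier in electronic energy above the complex of the two partners at ωB97M-V/def2-TZVP//B3LYP-D3(BJ)/def2-SVP in the gas phase that comes to 15.8 kcal/mol. The path runs in one stage.

Which lengths do N5-C2 and N4-C8 show beyond the transition state? 96% into the stretch of the path in which the bonds change, the electronic energy at B3LYP-D3(BJ)/def2-SVP in the gas phase stands at 16.5 kcal/mol below the complex of the two partners; N5-C2 is 1.48 Å long (bond order 0.98), N4-C8 is 1.58 Å long (0.89). The point at 96% of that stretch is not the path's end: its energy stands 18.4 kcal/mol above the minimum at the product end of the path. The step has a -34.9 kcal/mol reaction energy in electronic energy between the minima at the two ends of the path at B3LYP-D3(BJ)/def2-SVP in the gas phase.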